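Let us begin with the drawing, so read along with me: `CCOc1cc[c:9]([O:7]/[C:6](C(F)(F)F)=[N:1]/C)cc1>>CCOc1cc[c:9]([N:1](C)[C:6](C(F)(F)F)=[O:7])cc1`. As drawn, from left to right, this step is a Chapman rearrangement.

What sits at the reacting atoms on the left? C9 belongs to a benzene ring, and the ring carbon opposite C9 carries an ethoxy group. C6 bears a trifluoromethyl group, and N1 bears a methyl group. Neither side of the drawing has a formal charge.

What is the molecule on the left, then? It is an aryl imidate: O7 links the ring to C6 by single bonds, and C6 and N1 share a double bond. And the molecule on the right? It is an isomer of the first, a tertiary trifluoroacetamide in which the ring stands on nitrogen and O7 is a carbonyl oxygen.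

Now take O7, C6 and N1 as a chain of three atoms. On the left, you find C9 bonded to the oxygen end of that chain; on the right, you find it bonded to the nitrogen end.

Which bond is new on the product side? C9-N1 forms, joining the ring carbon to nitrogen. Which bond is gone? C9-O7 breaks, and the ring has lost its link to oxygen. What happens inside the chain? O7-C6 rises to a double bond, and C6-N1 drops to a single bond.

A single level serves throughout, B3LYP-D3(BJ)/def2-SVP in the gas phase, for geometries and harmonic frequencies too; throughout this class one molecule becomes another; both reaction energies are differences between the reactant and the product, each at its lowest located minimum, product side less reactant side. In electronic energy the reaction energy is -22.8 kcal/mol, with zero-point energy -22.3 kcal/mol: this step's correction comes to +0.5 kcal/mol. The correction is a change in zero-point energy, the energy that every vibration keeps even at absolute zero: as many molecules leave as entered, and what changes is how stiff the vibrations are. Class aside, over 14,077 computed steps in which one molecule becomes another, none larger than 26 non-hydrogen atoms, 0.0 kcal/mol is the median correction, and from -0.9 kcal/mol to +1.8 kcal/mol lie four in five; for a step whose class is not counted, that gives: the electronic reaction energy as it stands, margin 1.8 kcal/mol. In this class by itself 151 steps are counted: a median correction of +0.6 kcal/mol, with four in five from +0.3 kcal/mol to +0.8 kcal/mol; the step told here stands inside that range. The finer rule puts the reaction energy with zero-point energy of a further step of the class at its electronic reaction energy plus 0.6 kcal/mol, margin 0.3 kcal/mol, as far as that range reaches from the median; a margin here is on the correction alone, not on the reaction energy's own accuracy. Here the rule by the count of molecules leaves -22.8 kcal/mol as it stands, and the calculation gives -22.3 kcal/mol: a gap of 0.5 kcal/mol, inside that rule's margin of 1.8 kcal/mol. The class's rule yields -22.8 kcal/mol plus 0.6 kcal/mol, that is -22.2 kcal/mol, and leaves 0.1 kcal/mol to the computed -22.3 kcal/mol: inside the class's margin of 0.3 kcal/mol; of the two the class's rule lands nearer.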